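Both paths start from the same two molecules, the dipole `C[C:1]#[N+:6][S-:9]` and the ketone `COC[C:7](c1ncco1)=[O:3]`. The dipole is a chain of three heavy atoms: C1 carries a methyl group and is drawn with a triple bond to N6, N6 bears a formal positive charge, and the terminal S9 bears a formal negative charge. In the ketone, C7 is double-bonded to O3 and carries a methoxymethyl group and a five-membered ring containing one nitrogen and one oxygen. Each path is a single reaction step in which two new bonds form, and each joins the two ends of the dipole, C1 and S9, to the two atoms of the carbonyl group. Each product therefore contains a new five-membered ring made of C1, N6, S9, C7 and O3. In both products C7-O3 drops to a single bond, C1-N6 is drawn as a double bond, and N6 remains attached to S9.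

The fork lies in which end of the dipole meets which carbonyl atom. On the carbon to dipole carbon path, C1-C7 and S9-O3 form, as drawn in `C[C:1]#[N+:6][S-:9].COC[C:7](c1ncco1)=[O:3]>>COC[C@@:7]1(c2ncco2)[C:1](C)=[N:6][S:9][O:3]1`. The carbon to dipole carbon path: this way round is one of two ways in which these two partners could add; calculation alone does not settle which way such partners take in an experiment. Its product, `COC[C@:7]1(c2ncco2)[O:3][S:9][N:6]=[C:1]1C`, has a ring that runs C7, C1, N6, S9, O3. On the carbon to dipole sulfur path, S9-C7 and C1-O3 form, as drawn in `C[C:1]#[N+:6][S-:9].COC[C:7](c1ncco1)=[O:3]>>COC[C@:7]1(c2ncco2)[S:9][N:6]=[C:1](C)[O:3]1`. Its product, `COC[C@@:7]1(c2ncco2)[O:3][C:1](C)=[N:6][S:9]1`, has a ring that runs C7, S9, N6, C1, O3, with C7 now standing between O3 and S9.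

Three questions are open. How far apart are the reacting atoms at each saddle point? How high is each barrier? Where do the charges at the two saddle points differ?

The distances come straight from the optimised structures. One structure has lengths of 1.99 Å for C1-C7 and 2.38 Å for S9-O3 at the transition state of the carbon to dipole carbon path. The other has lengths of 1.95 Å for C1-O3 and 2.57 Å for S9-C7 at the transition state of the carbon to dipole sulfur path.

Energies come next. For these, the setting, unless another is named: electronic energy, ωB97M-V/def2-TZVP//B3LYP-D3(BJ)/def2-SVP, the gas phase; a barrier is measured from the separated molecules. Across the fork, from the carbon to dipole carbon path to the carbon to dipole sulfur path the barrier in electronic energy above the separated molecules at ωB97M-V/def2-TZVP//B3LYP-D3(BJ)/def2-SVP in the gas phase goes down by 14.6 kcal/mol, from 16.2 kcal/mol to 1.6 kcal/mol. On these numbers, the carbon to dipole sulfur path is favoured over the carbon to dipole carbon path, of the paths computed. For the level used for the geometries, the barrier in electronic energy above the separated molecules at B3LYP-D3(BJ)/def2-SVP in the gas phase on the carbon to dipole sulfur path, -1.7 kcal/mol, is lower than that on the carbon to dipole carbon path, 11.4 kcal/mol. Between the two ring products, the reaction energy in electronic energy between the separate, relaxed molecules of the two sides at ωB97M-V/def2-TZVP//B3LYP-D3(BJ)/def2-SVP in the gas phase on the carbon to dipole carbon path, -25.3 kcal/mol, is higher than that on the carbon to dipole sulfur path, -39.1 kcal/mol.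

The two saddle points remain to be compared. By bond order is meant the Wiberg bond order in the IAO basis, by charge the IAO charge, at B3LYP-D3(BJ)/def2-SVP. As for position along each path, the transition state of the carbon to dipole carbon path is central, whereas the transition state of the carbon to dipole sulfur path is early.

The charges begin with the two ends of the dipole, the atoms that receive the new bonds. The charge on C1 at the transition state of the carbon to dipole sulfur path, 0.28 e, is more positive than that at the transition state of the carbon to dipole carbon path, 0.12 e. The charge on S9 at the transition state of the carbon to dipole sulfur path, -0.03 e, is more negative than that at the transition state of the carbon to dipole carbon path, 0.26 e. The carbonyl group is the other partner in both ring closures. Its two atoms appear as C7 with a charge of 0.22 e at the transition state of the carbon to dipole carbon path and O3 with a charge of -0.46 e. On the other fork they appear as C7 with a charge of 0.26 e at the transition state of the carbon to dipole sulfur path and O3 with a charge of -0.43 e.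

Does the charge on C1 at the transition state go along with the barrier in this pair?

In this pair the lower barrier in electronic energy above the separated molecules at ωB97M-V/def2-TZVP//B3LYP-D3(BJ)/def2-SVP in the gas phase goes with the more positive charge on C1 at the transition state.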